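`[Cl:8][C:9][Cl:1].Fc1c(F)c(F)c([C:6]#[C:7]c2ccccc2)c(F)c1F>>Fc1c(F)c(F)c([C:6]2=[C:7](c3ccccc3)[C:9]2([Cl:8])[Cl:1])c(F)c1F`

`[Cl:8][C:9][Cl:1].FC(F)(F)c1ccc([C:6]#[C:7]c2ccccc2)cc1>>FC(F)(F)c1ccc([C:6]2=[C:7](c3ccccc3)[C:9]2([Cl:8])[Cl:1])cc1`

Taken from left to right as drawn, each of the two reactions is an addition of a singlet carbene to an alkyne (a cyclopropene forms).

One thing differs between the two drawings: the aryl ring on C6. The pentafluorophenyl member carries pentafluorophenyl there, the 4-(trifluoromethyl)phenyl member carries 4-(trifluoromethyl)phenyl. Left-hand side, both members: two separate molecules. One is the carbene, C9 with Cl8 and Cl1 on it and nothing else. The other is the alkyne, with C6 and C7 joined by a triple bond, the varied ring on C6 and a plain phenyl ring on C7. Right-hand side, both members: one molecule, the cyclopropene. The new bonds are C9-C6 and C9-C7, and they close a three-membered ring of C6, C7 and C9. Nothing is gone outright: C6-C7, triple on the left, is a double bond on the right. Worth keeping straight where the change sits. On both sides the varied ring hangs directly on C6, an atom whose bonds change; its attachment carbon is next to C6, and the substituents that differ lie further off on that ring. In the pentafluorophenyl member, fluorine stands on all five remaining ring carbons. In the 4-(trifluoromethyl)phenyl member, the trifluoromethyl group stands on the ring carbon opposite the attachment carbon, and the four carbons between carry hydrogen.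

Structures are not part of the comparison: reactants and products are those of B3LYP-D3(BJ)/def2-SVP, and so are the harmonic frequencies; neither the level nor the medium changes: each number is a reaction energy at B3LYP-D3(BJ)/def2-SVP in the gas phase; for both members the reaction energy is taken between the separate, relaxed molecules of the two sides, right-hand side less left-hand side; lower means further towards the negative; at 1.0 kcal/mol or less apart, two reaction energies are too close to call; in the free energies the temperature is 298.15 K and each molecule is an ideal gas at 1 atm; two molecules end as one in both reactions: translation and rotation are given up for vibration, a loss of entropy that the free energy counts and the electronic energy does not.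

In electronic energy, -75.8 kcal/mol is computed as the reaction energy of the pentafluorophenyl member, -75.4 kcal/mol as that of the 4-(trifluoromethyl)phenyl member: too close to call, the difference being 0.4 kcal/mol.

Taken in free energy, the reaction energy is -59.8 kcal/mol in the pentafluorophenyl member's case and -58.6 kcal/mol in the 4-(trifluoromethyl)phenyl member's; the pentafluorophenyl member's reaction energy is the lower of the two, by 1.2 kcal/mol.

The difference, the 4-(trifluoromethyl)phenyl member's reaction energy less the pentafluorophenyl member's, is what a formal exchange would cost or give: the 4-(trifluoromethyl)phenyl member's reaction forwards together with the pentafluorophenyl member's backwards.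

On going from electronic energy to free energy the reaction energy of the pentafluorophenyl member shifts by +16.0 kcal/mol, the one of the 4-(trifluoromethyl)phenyl member by +16.8 kcal/mol; with its sign, the difference is +0.4 kcal/mol before and +1.2 kcal/mol after the change, 0.8 kcal/mol apart.

For this class the count runs over 177 pairs, which draw on 135 reactions: a pair's difference changes by a median of 0.5 kcal/mol, against 15.8 kcal/mol for a reaction energy alone, both as sizes; in eight pairs out of ten the change is 1.0 kcal/mol or less; 79 pairs can be ranked in electronic energy, and in free energy the ranking is unchanged in 53, reversed in none and lost, as too close, in 26; this pair is one of the pairs counted for the class.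

On a further pair from this class, take the difference as it stands in electronic energy and use that value in free energy: eight pairs out of ten stay within 1.0 kcal/mol; of the 79 ranked pairs the ranking survives in 53; single reaction energies are shifted at least twice as much, 15.8 kcal/mol against 0.5 kcal/mol in the median; the counts compare one setting with the other and give no verdict on the harmonic treatment.

Held against that rule, this pair's difference changes by 0.8 kcal/mol, within the rule's 1.0 kcal/mol; the call is too close in electronic energy; in free energy the lower reaction energy belongs to the pentafluorophenyl member.

How often such an estimate holds was counted on some computed cases of the class; for further cases it may hold less often.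

On the same geometries the more reliable ωB97M-V/def2-TZVP gives electronic reaction energies of -69.9 kcal/mol for the pentafluorophenyl member and -70.1 kcal/mol for the 4-(trifluoromethyl)phenyl member.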